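How far does the barrier of this step depend on the calculation behind it, and what should I allow for on the next one of its kind?

Start with the drawing: `CC(=O)[N-:2][N+:4](C)=[CH2:8].CCC[CH:7]=[CH2:9]>>CCC[C@@H:7]1[CH2:8][N:4](C)[N:2](C(C)=O)[CH2:9]1`. An acetyl group sits on N2, which carries the negative formal charge. Bonded to N2 is N4, which carries the positive formal charge, a methyl group and a double bond to the methylene end C8. N4 is the middle atom of the dipole, and N2 and C8 are its two ends. In the alkene, C7 bears a propyl group and one hydrogen, and C9 is a bare methylene end.

As drawn, from left to right, this step is a 1,3-dipolar cycloaddition of an azomethine imine to an alkene.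

Now read the bonds between the labelled atoms. C8-C7 forms, joining the methylene end of the dipole to the propyl-bearing alkene carbon. N2-C9 forms at the other end of the dipole. C8-N4 drops to a single bond, and C7-C9 drops to a single bond. The product is a saturated five-membered ring. N2 and N4 are now neutral, and C7 is a stereocentre.

Electronic energies in the gas phase, barriers from the separated molecules; both levels on geometries from B3LYP-D3(BJ)/def2-SVP. From B3LYP/def2-SVP to B3LYP-D3(BJ)/def2-SVP this step's barrier goes from 16.1 kcal/mol to 7.6 kcal/mol: by -8.5 kcal/mol. That move has a median of -9.5 kcal/mol in its class (97 steps computed alike) and runs from -10.3 kcal/mol to -8.2 kcal/mol in eight of ten: this step lies inside that span. The barrier at B3LYP-D3(BJ)/def2-SVP of a next step computed alike is estimated by its barrier at B3LYP/def2-SVP with the class's median added, give or take 1.3 kcal/mol: of the steps counted, eight of ten or more bear that out. Taken as it is, this step's barrier at B3LYP/def2-SVP misses the one at B3LYP-D3(BJ)/def2-SVP by 8.5 kcal/mol; adding the median gives 6.6 kcal/mol and leaves 1.0 kcal/mol: within the allowance. This step is itself among the 97 steps counted.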